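`C[Si](C)(C)C[C@H:1]1[C:8](=O)[CH:9]=[C:4]1Cl`

The four-membered ring of the reactant has its groups spread over three of its four atoms. C1 holds one hydrogen and a trimethylsilylmethyl group, which places the silicon one methylene away from the ring. C4, the neighbour of C1, carries the chlorine and is doubly bonded to C9, which holds a hydrogen. C8 is the carbonyl carbon, bonded to both C9 and C1. The step as drawn is `C[Si](C)(C)C[C@H:1]1[C:8](=O)[CH:9]=[C:4]1Cl>>C[Si](C)(C)C/[CH:1]=[C:4](\Cl)[CH:9]=[C:8]=O`.

The step drawn here, read from left to right, is an electrocyclic ring opening of a cyclobutenone to a vinylketene.

Reading the two sides against each other, one bond breaks, C8-C1, which joins the carbonyl carbon to the carbon bearing the silicon chain. C8-C9 rises to a double bond, C4-C1 rises to a double bond, and C9-C4 drops to a single bond. The chlorine remains on C4 and the trimethylsilylmethyl group on C1. The product is an open chain of C1, C4, C9 and C8, ending in the oxygen.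

The saddle point and the minima on both sides were optimised at B3LYP-D3(BJ)/def2-SVP in gas phase, and every other level discussed here is a single point on those structures. What barrier separates the ring from the open chain? What reaction energy lies between them? And how far do these numbers differ from one level to another?

The level is B3LYP-D3(BJ)/def2-SVP in the gas phase and the energies are given in electronic energy, unless something else is named; a barrier is counted from the reactant at its lowest located minimum. The ring opening of this reactant meets a barrier of 21.4 kcal/mol in electronic energy above the reactant at its lowest located minimum at B3LYP-D3(BJ)/def2-SVP in the gas phase. Among the single points, the step has a barrier of 23.1 kcal/mol in electronic energy above the reactant at its lowest located minimum at B3LYP/def2-SVP//B3LYP-D3(BJ)/def2-SVP in the gas phase. Beside it stands a barrier of 23.8 kcal/mol in electronic energy above the reactant at its lowest located minimum at B3LYP/6-31G(d)//B3LYP-D3(BJ)/def2-SVP in the gas phase. The calculation also finds a barrier of 24.2 kcal/mol in electronic energy above the reactant at its lowest located minimum at M06-2X/6-311+G(d,p)//B3LYP-D3(BJ)/def2-SVP in the gas phase. For the saddle point of this step there is then a barrier of 25.8 kcal/mol in electronic energy above the reactant at its lowest located minimum at ωB97X-D/6-311+G(d,p)//B3LYP-D3(BJ)/def2-SVP in the gas phase. The series of barriers closes with a barrier of 25.3 kcal/mol in electronic energy above the reactant at its lowest located minimum at ωB97M-V/def2-TZVP//B3LYP-D3(BJ)/def2-SVP in the gas phase.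

Now the open chain against the ring. For the step as a whole, the level of the geometry yields a reaction energy in electronic energy between the reactant and the product, each at its lowest located minimum at B3LYP-D3(BJ)/def2-SVP in the gas phase that comes to -5.0 kcal/mol. The single points include a reaction energy in electronic energy between the reactant and the product, each at its lowest located minimum at B3LYP/def2-SVP//B3LYP-D3(BJ)/def2-SVP in the gas phase that comes to -4.8 kcal/mol. They also include a reaction energy in electronic energy between the reactant and the product, each at its lowest located minimum at B3LYP/6-31G(d)//B3LYP-D3(BJ)/def2-SVP in the gas phase that comes to -2.5 kcal/mol. Next comes a reaction energy in electronic energy between the reactant and the product, each at its lowest located minimum at M06-2X/6-311+G(d,p)//B3LYP-D3(BJ)/def2-SVP in the gas phase that comes to -4.2 kcal/mol. The series continues with a reaction energy in electronic energy between the reactant and the product, each at its lowest located minimum at ωB97X-D/6-311+G(d,p)//B3LYP-D3(BJ)/def2-SVP in the gas phase that comes to -1.0 kcal/mol. It closes with a reaction energy in electronic energy between the reactant and the product, each at its lowest located minimum at ωB97M-V/def2-TZVP//B3LYP-D3(BJ)/def2-SVP in the gas phase that comes to -2.6 kcal/mol.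

How large is each shift of the barrier against the level of the geometry? Taking the levels in the order used above, going from B3LYP-D3(BJ)/def2-SVP to B3LYP/6-31G(d)//B3LYP-D3(BJ)/def2-SVP, in electronic energy in the gas phase, raises the barrier, counted from the reactant at its lowest located minimum, by 2.4 kcal/mol. Then, going from B3LYP-D3(BJ)/def2-SVP to M06-2X/6-311+G(d,p)//B3LYP-D3(BJ)/def2-SVP, in electronic energy in the gas phase, raises the barrier, counted from the reactant at its lowest located minimum, by 2.8 kcal/mol. Continuing through the series, going from B3LYP-D3(BJ)/def2-SVP to ωB97X-D/6-311+G(d,p)//B3LYP-D3(BJ)/def2-SVP, in electronic energy in the gas phase, raises the barrier, counted from the reactant at its lowest located minimum, by 4.4 kcal/mol. Closing it, going from B3LYP-D3(BJ)/def2-SVP to ωB97M-V/def2-TZVP//B3LYP-D3(BJ)/def2-SVP, in electronic energy in the gas phase, raises the barrier, counted from the reactant at its lowest located minimum, by 3.9 kcal/mol. For the dispersion term itself, at B3LYP-D3(BJ)/def2-SVP, in electronic energy, the D3(BJ) dispersion term lowers the barrier, counted from the reactant at its lowest located minimum, by 1.7 kcal/mol.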